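Which groups stand on or next to the reacting atoms? The reaction as drawn is `C[C@@H:1]1[C:5](=[O:2])[CH2:4][CH:3]=[C:8]1c1cccc(C(F)(F)F)c1>>C/[CH:1]=[C:8](\c1cccc(C(F)(F)F)c1)[CH:3]=[CH2:4].[C-:5]#[O+:2]`. As drawn, from left to right, this step is a cheletropic loss of carbon monoxide from a cyclic ketone to a diene.

The reactant is a ketone whose ring has five members and one carbon-carbon double bond. C5 is the carbonyl carbon, double-bonded to O2, and it has a ring neighbour on each side. One neighbour is C1, which bears a methyl group and a hydrogen and is a stereocentre. The other neighbour is C4, a methylene group.

What completes the ring between C1 and C4? C8 is bonded to C1 and double-bonded to C3, and C3 is bonded to C4. C3 bears one hydrogen. C8 bears a phenyl ring, and that phenyl ring carries a trifluoromethyl group in the meta position.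

Which bonds are lost? Two bonds break: C1-C5 and C4-C5. These are the two ring bonds of the carbonyl carbon, so C5 departs with O2 as carbon monoxide. C5-O2, a double bond in the ketone, is drawn as a triple bond in that product.

What becomes of the four ring carbons that stay? C1-C8 rises to a double bond, C3-C4 rises to a double bond, and C8-C3 drops to a single bond. The ring is open in the diene `[CH2:4]=[CH:3]/[C:8](=[CH:1]/C)c1cccc(C(F)(F)F)c1`. C1 bears its methyl group and one hydrogen at one end of the chain, and its stereocentre is gone. C4 is now a methylene end, and C8 keeps the phenyl ring.

Counted from the reactant at its lowest located minimum: electronic energies, gas phase, geometries from B3LYP-D3(BJ)/def2-SVP throughout. The barrier of this step: 53.5 kcal/mol at B3LYP-D3(BJ)/def2-SVP; 49.6 kcal/mol at B3LYP-D3(BJ)/def2-TZVP; the move, -3.9 kcal/mol. Over 378 steps of the class, computed alike, that change has a median of -3.5 kcal/mol; its middle eight tenths run from -4.0 kcal/mol to -2.7 kcal/mol: this step lies inside that span. A next step of this class computed alike: its barrier at B3LYP-D3(BJ)/def2-SVP plus the class's median, give or take 0.8 kcal/mol, is what to expect at B3LYP-D3(BJ)/def2-TZVP: it held in eight of ten or more of these steps. Held against this step: the sum, 50.0 kcal/mol, lies 0.4 kcal/mol from the barrier at B3LYP-D3(BJ)/def2-TZVP, 49.6 kcal/mol: inside the allowance.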